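The diene `Cl[C:5]([CH:6]=[CH2:2])=[CH2:4]` bears a chlorine on C5, one of its two inner carbons; the other inner carbon, C6, bears a hydrogen. Its methylene ends are C4, bonded to C5, and C2, bonded to C6. The dienophile `O=C[C:3](F)=[CH2:8]` has the double bond C3-C8: C3 bears a fluorine and a formyl group, while C8 is a bare methylene end. Two orientations of the partners are open. The para paths run as `Cl[C:5]([CH:6]=[CH2:2])=[CH2:4].O=C[C:3](F)=[CH2:8]>>O=C[C@:3]1(F)[CH2:2][CH:6]=[C:5](Cl)[CH2:4][CH2:8]1`: C2-C3 and C4-C8 form. The meta paths run as `Cl[C:5]([CH:6]=[CH2:2])=[CH2:4].O=C[C:3](F)=[CH2:8]>>O=C[C@@:3]1(F)[CH2:4][C:5](Cl)=[CH:6][CH2:2][CH2:8]1`: C2-C8 and C4-C3 form. Each orientation comes as an endo and an exo path, named by the place of the formyl group. In all four paths the reacting atoms form a ring of six atoms at the transition state. As drawn, C6-C5 rises to a double bond, and C2-C6, C5-C4 and C3-C8 each drop to a single bond.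

The forecaster reasoned that the chlorine on C5 would donate weakly into the diene and raise the electron density at C4 above that at C2. It reasoned that C8 would be the electron-poor end of the dienophile. The forecaster argued that joining C4 to C8 would match this polarisation and that joining C4 to C3 would fight it. Both meta paths should then sit above both para paths. The forecaster thought that the endo paths would gain a stabilising contact between the carbonyl carbon and the diene and that the exo paths would forgo it. Within each orientation, endo should then lie below exo. The forecaster expected that the barriers would rise in the order endo para, exo para, endo meta, exo meta.

Here the level is ωB97M-V/def2-TZVP//B3LYP-D3(BJ)/def2-SVP in the gas phase, energies are told in electronic energy and a barrier is measured from the separated molecules, save where something else is named. The blind forecast that the barriers would rise in the order the endo para path, the exo para path, the endo meta path and the exo meta path stays open: the calculation does not settle it: in rising order of the barrier in electronic energy above the separated molecules at ωB97M-V/def2-TZVP//B3LYP-D3(BJ)/def2-SVP in the gas phase: the endo para path, 17.4 kcal/mol, and the exo para path, 17.6 kcal/mol, and the endo meta path, 18.0 kcal/mol, and the exo meta path, 18.3 kcal/mol, about the same.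

Set side by side, the barrier in electronic energy above the separated molecules at ωB97M-V/def2-TZVP//B3LYP-D3(BJ)/def2-SVP in the gas phase of the endo para path and that of the exo para path lie 0.2 kcal/mol apart, which counts as about the same. The endo para path and the exo para path lie too close to name a winner. Across the two orientations, the barrier in electronic energy above the separated molecules at ωB97M-V/def2-TZVP//B3LYP-D3(BJ)/def2-SVP in the gas phase of the endo para path and that of the endo meta path lie 0.6 kcal/mol apart, which counts as about the same. The exo meta path stands beside the same reference: the barrier in electronic energy above the separated molecules at ωB97M-V/def2-TZVP//B3LYP-D3(BJ)/def2-SVP in the gas phase of the endo para path and that of the exo meta path lie 0.9 kcal/mol apart, which counts as about the same. For the series as a whole the calculation shows a range of 0.9 kcal/mol between the lowest and the highest value of the barrier in electronic energy above the separated molecules at ωB97M-V/def2-TZVP//B3LYP-D3(BJ)/def2-SVP in the gas phase in the series. For the overall change from the two molecules to the ring, in rising order of the reaction energy in electronic energy between the separate, relaxed molecules of the two sides at ωB97M-V/def2-TZVP//B3LYP-D3(BJ)/def2-SVP in the gas phase: the endo para path, -50.5 kcal/mol, and the exo para path, -50.5 kcal/mol, and the exo meta path, -50.4 kcal/mol, and the endo meta path, -50.3 kcal/mol, about the same.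

What do the four saddle points look like? The bond orders are of Wiberg's kind, in the IAO basis and the charges are IAO charges, at B3LYP-D3(BJ)/def2-SVP. The transition state is early in all four paths. The optimised structure of the endo para path has 2.62 Å for C2-C3 and 2.04 Å for C4-C8 at the transition state of the endo para path, and at the transition state of the endo para path, C4-C8 is further along than C2-C3. The exo para path shows 2.63 Å for C2-C3 and 2.04 Å for C4-C8 at the transition state of the exo para path, and at the transition state of the exo para path, C2-C3 is less advanced than C4-C8. In the meta orientation the partners of the new bonds are exchanged. The endo meta path has 2.06 Å for C2-C8 and 2.52 Å for C4-C3 at the transition state of the endo meta path, and at the transition state of the endo meta path, C2-C8 is further along than C4-C3. The exo meta path comes to 2.07 Å for C2-C8 and 2.53 Å for C4-C3 at the transition state of the exo meta path, and at the transition state of the exo meta path, C2-C8 is further along than C4-C3.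

The methylene ends of the diene can be compared across the paths as well. At the end remote from the chlorine, in rising order of the charge on C2 at the transition state: the endo para path, -0.26 e, and the exo para path, -0.26 e, about the same; the endo meta path, -0.23 e, and the exo meta path, -0.23 e, about the same. At the end beside it, in rising order of the charge on C4 at the transition state: the endo meta path, -0.29 e, and the exo meta path, -0.28 e, about the same; the endo para path, -0.25 e, and the exo para path, -0.25 e, about the same.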